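How high is the barrier to ring motion in this molecule? The structure is `C1CC[C@H](N(C)C[C@H]2C[c:10]3[c:4]([N:11]4[CH2:5][CH2:1][NH:9][C:3]([CH3:6])([CH3:2])[CH2:7]4)cccc3CN2)c2c1cccn2`. The moving part is the ring C5-C1-N9-C3-C7-N11, in which N9 carries H9, C3 carries the methyl groups C2 and C6, and N11 is bonded to the aromatic carbon C4. The step is a piperazine ring passing out of its chair. Beside C4, the aromatic carbon C10 carries a ring methylene group. Both geometries and energies were taken from a neural network potential, OrbMol v2. The chair is the one in which H9 on N9 is equatorial, C6 on C3 is axial and C2 on C3 is equatorial. The path starts from this chair, which need not be the lower one.

The forecaster began from the ordinary chair to twist-boat change of a ring of this kind, in which torsions pass through eclipsing, and judged nitrogen torsions somewhat softer than carbon ones, which trimmed both the barrier and the end point a little. It took N11 to be partly flattened by conjugation with the aryl ring, which in its view eased the torsions there and let the ring pucker with less strain. The ortho substituent, it reasoned, kept the aryl group twisted and equatorial-like and changed the energy only modestly, though the twist-boat might lose a little conjugation or gain a small clash. At C3 it placed C6 axial in the chair, against the axial hydrogen on C1 and the lone pair side of N11, and judged that the twist-boat partly relieved these mild contacts and stabilised the end point. Against that, it held that eclipsing of the methyls with H9 and the hydrogens on C7 cost more in the transition region, so that the barrier fell less than the end point. It counted H9 itself as adding nothing significant, and it settled on a barrier slightly below that of the parent ring.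

The two minima are a chair and a boat-like form. Numbers mean gas-phase electronic energy, counted from the starting minimum, unless said otherwise. The path crosses a saddle point 11.8 kcal/mol above the start in electronic energy. A single initial conformer stands behind the barrier. The step ends 4.6 kcal/mol above its start in electronic energy. The profile also holds a barrier of 7.2 kcal/mol in electronic energy for the way back. Thermal corrections give a barrier of 11.8 kcal/mol in free energy at 298 K, low modes after Grimme. In free energy at 298 K, end minus start is 4.2 kcal/mol. The sum of the three bond angles at N9 goes from about 335° in the chair to 338° at the top of the barrier and to about 335° in the boat-like form. The angle sum at N11 moves from about 350° through 349° at the top of the barrier to about 345°. The departure from flat about C4-N11 is about 25° at the top of the barrier. The potential was fitted to ωB97M-V with def2-TZVPD. On the barrier in electronic energy the forecaster named 9.5 kcal/mol, which is 2.3 kcal/mol too low. The guess of 4.5 kcal/mol for the end minus the start in electronic energy lay 0.1 kcal/mol too low. The step stops before the opposite chair, which was not calculated.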